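On the left of `COc1ccc([C:3]2=[C:7](C)[CH2:1][N:4]=[N:6][CH2:5]2)cc1>>COc1ccc([C:3]([C:7](C)=[CH2:1])=[CH2:5])cc1.[N:4]#[N:6]` stands a six-membered ring with two neighbouring nitrogens, N4 and N6, joined by a double bond. Each nitrogen has a methylene carbon next to it: C1 on N4 and C5 on N6. The other two ring atoms, C3 and C7, are joined by a double bond. C3 carries the methoxyphenyl group and is bonded to C5. C7 carries a methyl group and is bonded to C1. So each of the two bonds that must break, C1-N4 and C5-N6, has a substituted ring carbon one atom away. On the right, N4 and N6 have left the carbon chain as a separate molecule. In the open chain, C1-C7 and C3-C5 each rise to a double bond, and C7-C3 drops to a single bond; in the molecule that has left, N4-N6 rises to a triple bond.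

The step drawn here, read from left to right, is a retro-Diels-Alder loss of dinitrogen from a 3,6-dihydropyridazine to a diene.

The saddle point and the minima on both sides were optimised at B3LYP-D3(BJ)/def2-SVP, and every other level below is a single point on those geometries. How high is the barrier to losing the nitrogen? What does the reaction energy come to? And how far do both numbers differ from one level of theory to the next?

Start with the level of the geometries: what follows is electronic energy at B3LYP-D3(BJ)/def2-SVP in the gas phase wherever nothing else is named, with each barrier counted from the reactant at its lowest located minimum. The calculation puts the step at a barrier in electronic energy above the reactant at its lowest located minimum at B3LYP-D3(BJ)/def2-SVP in the gas phase that comes to 12.0 kcal/mol. Beside it stands a reaction energy in electronic energy between the separate, relaxed molecules of the two sides at B3LYP-D3(BJ)/def2-SVP in the gas phase that comes to -28.7 kcal/mol.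

Three single-point levels remain; they share a functional and differ in basis set. The series opens with a barrier in electronic energy above the reactant at its lowest located minimum at M06-2X/6-31G(d)//B3LYP-D3(BJ)/def2-SVP in the gas phase that comes to 14.6 kcal/mol. For the two sides, the same single point has a reaction energy in electronic energy between the separate, relaxed molecules of the two sides at M06-2X/6-31G(d)//B3LYP-D3(BJ)/def2-SVP in the gas phase that comes to -29.3 kcal/mol. Set against B3LYP-D3(BJ)/def2-SVP, M06-2X/6-31G(d)//B3LYP-D3(BJ)/def2-SVP raises the barrier, counted from the reactant at its lowest located minimum, by 2.5 kcal/mol, both in electronic energy in the gas phase.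

The second member of the series brings a barrier in electronic energy above the reactant at its lowest located minimum at M06-2X/6-311+G(d,p)//B3LYP-D3(BJ)/def2-SVP in the gas phase that comes to 14.0 kcal/mol. Its entry for the whole step is a reaction energy in electronic energy between the separate, relaxed molecules of the two sides at M06-2X/6-311+G(d,p)//B3LYP-D3(BJ)/def2-SVP in the gas phase that comes to -34.0 kcal/mol. Set against B3LYP-D3(BJ)/def2-SVP, M06-2X/6-311+G(d,p)//B3LYP-D3(BJ)/def2-SVP raises the barrier, counted from the reactant at its lowest located minimum, by 2.0 kcal/mol, both in electronic energy in the gas phase.

The third member brings a barrier in electronic energy above the reactant at its lowest located minimum at M06-2X/def2-TZVP//B3LYP-D3(BJ)/def2-SVP in the gas phase that comes to 14.0 kcal/mol. Its entry for the whole step is a reaction energy in electronic energy between the separate, relaxed molecules of the two sides at M06-2X/def2-TZVP//B3LYP-D3(BJ)/def2-SVP in the gas phase that comes to -35.4 kcal/mol. Set against B3LYP-D3(BJ)/def2-SVP, M06-2X/def2-TZVP//B3LYP-D3(BJ)/def2-SVP raises the barrier, counted from the reactant at its lowest located minimum, by 2.0 kcal/mol, both in electronic energy in the gas phase.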